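`C1CCC([c:4]2[n:10][n:5][cH:9][n:7][n:2]2)C1.CO[C:3]#[CH:1]>>CO[C:3]1=[CH:1][C@:4]2(C3CCCC3)[N:10]=[N:5][C@H:9]1[N:7]=[N:2]2`

`C1COC([c:4]2[n:10][n:5][cH:9][n:7][n:2]2)O1.CO[C:3]#[CH:1]>>CO[C:3]1=[CH:1][C@@:4]2(C3OCCO3)[N:10]=[N:5][C@@H:9]1[N:7]=[N:2]2`

As drawn, from left to right, either reaction is a Diels-Alder reaction of an azine with an alkyne.

The one change between the two structures is the group on C4: the cyclopentyl member carries a cyclopentyl group there, and the 1,3-dioxolan-2-yl member carries a 1,3-dioxolan-2-yl group. The cyclopentyl group is a ring of five carbons. The 1,3-dioxolan-2-yl group is a ring of three carbons and two oxygens, attached through the carbon that stands between the two oxygens. In each member the azine is a tetrazine, a six-membered ring of four nitrogens and two carbons. Its ring runs from C4 through N10, N5, C9, N7 and N2 back to C4, and C9 bears a hydrogen. The alkyne is one molecule in both reactions, with a methoxy group on C3 and a hydrogen on C1.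

In both reactions two bonds form, C9-C3 and C4-C1, and no bond breaks. C9-N7, N2-C4, C9-N5 and N10-C4 each drop to a single bond, while N7-N2 and N5-N10 each rise to a double bond. C3-C1, a triple bond in the alkyne, is a double bond in the product. The varied group therefore stands directly on an atom that acquires a new bond. Each product is a bridged bicycle with C4 and C9 as bridgeheads, linked by three two-atom bridges: N10 and N5, N2 and N7, C1 and C3.

Either member's barrier starts from the separated molecules; electronic energy and the gas phase apply to every barrier here; a gap is called only where it is larger than 1.0 kcal/mol; no structure is optimised anew for either level: the geometries are those of B3LYP-D3(BJ)/def2-SVP.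

At B3LYP-D3(BJ)/def2-SVP the calculation gives 12.4 kcal/mol for the cyclopentyl member and 9.7 kcal/mol for the 1,3-dioxolan-2-yl member, a gap of 2.7 kcal/mol with the 1,3-dioxolan-2-yl member as the lower.

The barriers at B3LYP-D3(BJ)/def2-TZVP are 15.7 kcal/mol for the cyclopentyl member and 13.8 kcal/mol for the 1,3-dioxolan-2-yl member: the two lie 1.9 kcal/mol apart, and the 1,3-dioxolan-2-yl member has the lower barrier.

The change from B3LYP-D3(BJ)/def2-SVP to B3LYP-D3(BJ)/def2-TZVP moves the cyclopentyl member's barrier by +3.3 kcal/mol and the 1,3-dioxolan-2-yl member's by +4.1 kcal/mol; with its sign, as the 1,3-dioxolan-2-yl member's barrier less the cyclopentyl member's, the gap reads -2.7 kcal/mol and then -1.9 kcal/mol: a move of 0.8 kcal/mol.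

With 150 pairs of 119 reactions of this class counted, 2.8 kcal/mol is the median size of a barrier's move and 0.4 kcal/mol that of a gap's; eight of ten gaps move by 0.8 kcal/mol or less; the order that is called at B3LYP-D3(BJ)/def2-SVP, in 74 pairs, stands at B3LYP-D3(BJ)/def2-TZVP in 54, is turned round in none and is too close to call in 20; the class's count takes in this pair too.

With a further pair of the class in view, carry the gap over from B3LYP-D3(BJ)/def2-SVP to B3LYP-D3(BJ)/def2-TZVP unchanged and allow 0.8 kcal/mol, which covers eight cases of ten; a barrier by itself moves by 2.8 kcal/mol in the median, at least twice as far as a gap (0.4 kcal/mol); what is counted is what the change of level does to a pair's gap, not the error of either level.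

This pair's gap moves by 0.8 kcal/mol, within the allowance of 0.8 kcal/mol; the pair's order holds: the 1,3-dioxolan-2-yl member has the lower barrier at B3LYP-D3(BJ)/def2-SVP and at B3LYP-D3(BJ)/def2-TZVP.

How often such an estimate holds was counted on some computed cases of the class; for further cases it may hold less often.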